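Start with what is on the drawing. `[CH2:4]=[N+:9]=[N-:3]` is diazomethane: a methylene carbon, C4, joined to the central nitrogen N9, which is joined to the end nitrogen N3. `O=[N+]([O-])/[CH:6]=[CH:5]/C1CC1` has a single carbon-carbon double bond, C5-C6, and its two ends carry different groups. C6 bears the nitro group and one hydrogen. C5 bears the cyclopropyl group and one hydrogen.

The reacting ends of diazomethane are C4 and N3, and the two ends of the alkene are C5 and C6. Two new bonds have to form and a five-membered ring closes, and there are two ways to pair the atoms. In one, C4-C5 forms and N3-C6 forms, which gives `O=[N+]([O-])[C@@H:6]1[N:3]=[N:9][CH2:4][C@H:5]1C1CC1`. Its ring runs C6, N3, N9, C4, C5, with the nitro-bearing carbon on nitrogen and the cyclopropyl-bearing carbon on the methylene carbon. Call this the nitro-bearing carbon at nitrogen path. In the other, C4-C6 forms and N3-C5 forms, which gives `O=[N+]([O-])[C@H:6]1[CH2:4][N:9]=[N:3][C@@H:5]1C1CC1`. Its ring runs C6, C4, N9, N3, C5, with the nitro-bearing carbon on the methylene carbon and the cyclopropyl-bearing carbon on nitrogen. Call this the nitro-bearing carbon at carbon path. On both paths C5-C6 drops to a single bond and C4-N9 drops to a single bond. The difference between the two lies only in which end of the alkene meets which end of diazomethane.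

Three things are open. How far apart are the new bonding partners at each transition state? How far has each new bond come? What barrier does each path have? One convention serves for the second question: the bond orders are of Wiberg's kind, in the IAO basis, at B3LYP-D3(BJ)/def2-SVP.

Take the nitro-bearing carbon at nitrogen path. At its transition state the reacting atoms form a ring of five, and there are two distances to read, one from C4 and one from N3. The optimised structure has C4-C5 at 2.10 Å and N3-C6 at 2.46 Å at the transition state of the nitro-bearing carbon at nitrogen path. Measured in bond order, the two forming bonds have made 32% of their change in bond order on average.

Now the same reading for the nitro-bearing carbon at carbon path, again with a ring of five reacting atoms. Here the optimised structure has C4-C6 at 2.21 Å and N3-C5 at 2.19 Å at the transition state of the nitro-bearing carbon at carbon path. In bond order, the two forming bonds have made 35% of their change in bond order on average.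

Next come the heights of the two transition states. Unless something else is named, an energy here is an electronic energy at ωB97M-V/def2-TZVP on geometries from B3LYP-D3(BJ)/def2-SVP in the gas phase, and a barrier is counted from the separated molecules. For the climb to each of them, from the nitro-bearing carbon at carbon path to the nitro-bearing carbon at nitrogen path the barrier in electronic energy above the separated molecules at ωB97M-V/def2-TZVP//B3LYP-D3(BJ)/def2-SVP in the gas phase goes down by 2.8 kcal/mol, from 13.8 kcal/mol to 11.0 kcal/mol. The nitro-bearing carbon at nitrogen path is favoured over the nitro-bearing carbon at carbon path, of the paths computed.

What sets the two transition states apart? Start with how evenly the two new bonds share the work on each path. The synchronicity at the transition state of the nitro-bearing carbon at carbon path, 0.98, is larger than that at the transition state of the nitro-bearing carbon at nitrogen path, 0.67. Read bond by bond, at the transition state of the nitro-bearing carbon at carbon path, C4-C6 and N3-C5 are about equally far along. On the other path, C4-C5 is further along than N3-C6 at the transition state of the nitro-bearing carbon at nitrogen path.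

And the overall progress of bond making? The mean share of their change in bond order that the two forming bonds have made at the transition state of the nitro-bearing carbon at carbon path, 35%, and that at the transition state of the nitro-bearing carbon at nitrogen path, 32%, are about the same. Where do the transition states stand between starting materials and ring? The transition state is early in both paths.

The two rings at the end of the paths differ in the neighbours of the nitro-bearing carbon, and that leaves the question of what each ring is worth. The reaction energy in electronic energy between the separate, relaxed molecules of the two sides at ωB97M-V/def2-TZVP//B3LYP-D3(BJ)/def2-SVP in the gas phase on the nitro-bearing carbon at nitrogen path, -34.7 kcal/mol, is higher than that on the nitro-bearing carbon at carbon path, -37.3 kcal/mol.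

Another pair of barrier values goes beside these: the barrier in electronic energy above the separated molecules at B3LYP-D3(BJ)/def2-SVP in the gas phase on the nitro-bearing carbon at carbon path, 10.7 kcal/mol, is higher than that on the nitro-bearing carbon at nitrogen path, 8.0 kcal/mol.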